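Notes for later, one saddle point at several levels. On the ring of `COC(=O)O[c:7]1nc[cH:4][n:8][n:6]1`, C7 carries the methyl carbonate group through an oxygen and sits between N6 and the third ring nitrogen. C4 carries a hydrogen and is bonded to N8, and N8 is bonded to N6. On `[CH:1]#[C:3]c1ccco1`, C3 carries the furan ring, and C1, the other end of the triple bond, carries a hydrogen. The whole step as drawn: `COC(=O)O[c:7]1nc[cH:4][n:8][n:6]1.c1coc([C:3]#[CH:1])c1>>COC(=O)O[c:7]1nc[cH:4][cH:1][c:3]1-c1ccco1.[N:8]#[N:6]`.

Reading the drawing: two bonds form, C7-C3 and C4-C1, and two break, C7-N6 and N8-C4. N6 and N8 leave the ring as `N#N`. The new six-membered ring has one nitrogen, and the furan ring on C3 stands next to the carbon with the carbonate group, C7.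

The step drawn here, read from left to right, is a Diels-Alder reaction of a triazine or pyridazine with an alkyne in which dinitrogen leaves in the same kinetic step. From the saddle point the path followed at this level leads down to the aromatic ring and dinitrogen and passes the bicyclic adduct's geometry without stopping at a minimum.

The saddle point and the minima on both sides were optimised at B3LYP-D3(BJ)/def2-SVP. The other two levels, B3LYP-D3(BJ)/6-31G(d) and M06-2X/6-31G(d), are single points on those structures. What is open? How high is the saddle point at the geometry's own level, what does each single point give, and how far does each barrier lie from the first one?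

What follows is electronic energy at B3LYP-D3(BJ)/def2-SVP in the gas phase, with each barrier counted from the separated molecules, wherever nothing else is named. The geometry's own level gives a 17.7 kcal/mol barrier at B3LYP-D3(BJ)/def2-SVP in the gas phase, in electronic energy, above the separated molecules. On the same structures, changing the basis set, the calculation finds a 16.5 kcal/mol barrier at B3LYP-D3(BJ)/6-31G(d)//B3LYP-D3(BJ)/def2-SVP in the gas phase, in electronic energy, above the separated molecules. The remaining single point, with a different functional on that basis set, yields a 20.7 kcal/mol barrier at M06-2X/6-31G(d)//B3LYP-D3(BJ)/def2-SVP in the gas phase, in electronic energy, above the separated molecules.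

Now the whole step, from one side of the equation to the other. At the geometry's own level the step has a reaction energy of -103.1 kcal/mol at B3LYP-D3(BJ)/def2-SVP in the gas phase, in electronic energy, between the separate, relaxed molecules of the two sides. The first single point comes to a reaction energy of -103.2 kcal/mol at B3LYP-D3(BJ)/6-31G(d)//B3LYP-D3(BJ)/def2-SVP in the gas phase, in electronic energy, between the separate, relaxed molecules of the two sides. The second stands at a reaction energy of -105.2 kcal/mol at M06-2X/6-31G(d)//B3LYP-D3(BJ)/def2-SVP in the gas phase, in electronic energy, between the separate, relaxed molecules of the two sides.

Back to the saddle point, and the distance of each single point from the barrier at the geometry's own level, in the same order. Set against B3LYP-D3(BJ)/def2-SVP, B3LYP-D3(BJ)/6-31G(d)//B3LYP-D3(BJ)/def2-SVP lowers the barrier, counted from the separated molecules, by 1.2 kcal/mol; both barriers are in electronic energy in the gas phase. Then the second single point. Set against B3LYP-D3(BJ)/def2-SVP, M06-2X/6-31G(d)//B3LYP-D3(BJ)/def2-SVP raises the barrier, counted from the separated molecules, by 3.0 kcal/mol; both barriers are in electronic energy in the gas phase.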